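Let us put the reactant on the board, `C[C:3](=O)[CH:2](O)[CH:9]=[C:5]=N`, and look at what sits around the reacting atoms. C3 is the carbonyl carbon of an acetyl group, with a methyl group on one side and C2 on the other. C2 bears a hydroxyl group and a hydrogen, and its other neighbour is C9. C9 is doubly bonded to C5, and C5 is in turn doubly bonded to a terminal nitrogen, so we have two cumulated double bonds at that side of the chain.

Now the product, `[H]/N=[C:5]([C:3](C)=O)\[CH:9]=[CH:2]\O`. Here C3 is attached to C5, which is drawn as an imine carbon, and C2 with its hydroxyl group has become one carbon of an alkene. So C3-C2 breaks and C3-C5 forms. Alongside that, C5-C9 drops to a single bond and C2-C9 rises to a double bond. The atoms C3, C2, C9 and C5 make up a ring of four atoms at the saddle point, with the acetyl carbon bridging the two outer carbons of a three-carbon array.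

What would one say from the drawing alone? The forecaster reasoned that the hydroxyl group on C2 should help the old bond to loosen, since its oxygen lone pairs could feed the developing double bond to C9. The forecaster thought that C5 would readily accept a new bond and that the nitrogen would take up the resulting charge. It reasoned that the carbonyl oxygen on C3 should make the shift of an acyl group possible in one step. The forecaster expected the product to be stabilised by conjugation and by loss of the cumulated double bonds, so it expected the step to release energy. From that the forecaster inferred an earlier transition state, in which the breaking bond would be stretched but partly intact and the forming bond would be longer and less developed. It also expected a migration through a small ring, with partial heterolytic character, to be costly.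

We turn to the geometry of the saddle point. The calculation gives C3-C2 at 1.88 Å and C3-C5 at 1.83 Å at the transition state. On the breaking bond: the forecast of 2.05 Å for C3-C2 was 0.17 Å too long. On the forming bond: the forecast of 2.25 Å for C3-C5 was 0.42 Å too long.

How far has each bond come? A word on terms: by bond order is meant the Wiberg bond order in the IAO basis, by charge the IAO charge, at B3LYP-D3(BJ)/def2-SVP on the data set's geometries. The calculation gives C3-C2 with a bond order of 0.48 at the transition state and C3-C5 with a bond order of 0.48. In shares of the change, C3-C2 stands at 49% of its change in bond order, and C3-C5 stands at 52% of its change in bond order. On the comparison of the two: the blind forecast that C3-C2 would be further along than C3-C5 at the transition state does not hold: at the transition state, C3-C5 and C3-C2 are about equally far along. The two bonds of the backbone appear as C5-C9 with a bond order of 1.21 at the transition state and C2-C9 with a bond order of 1.17. As for where the saddle point stands between the two sides, the saddle point is central.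

Where does the charge sit on the three carbons that exchange the bond? The calculation finds C3 with a charge of 0.34 e at the transition state, beside C5 with a charge of 0.14 e and C2 with a charge of 0.04 e.

Now the energies, and the convention for them: what follows is electronic energy at B3LYP-D3/TZVP in the gas phase wherever nothing else is named, with each barrier counted from the reactant as the data set optimised it on its own. The RGD1 data set reports no path followed from this saddle point at a DFT level; it assigned the saddle point to this reaction with a trained classifier; the energies, at B3LYP-D3/TZVP, are the set's own, and the bond orders and charges are ours, at B3LYP-D3(BJ)/def2-SVP on the set's geometries. The data set lists this step in the opposite direction: the side told here as the reactant is the one that it lists as the product, and the barrier told here is counted from the data set's own energies of the saddle point and of that side.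

How high is the climb to this four-membered arrangement? The calculation gives a barrier of 65.8 kcal/mol in electronic energy at B3LYP-D3/TZVP in the gas phase (above the reactant as the data set optimised it on its own). On that number: the blind forecast of 37.0 kcal/mol for the barrier in electronic energy at B3LYP-D3/TZVP in the gas phase (above the reactant as the data set optimised it on its own) was 28.8 kcal/mol too low. Setting the two sides against each other, the calculation gives a -10.7 kcal/mol reaction energy in electronic energy at B3LYP-D3/TZVP in the gas phase (between the molecules of the two sides, each as the data set optimised it on its own). For the way back from the product we have a reverse barrier in electronic energy at B3LYP-D3/TZVP in the gas phase (above the product as the data set optimised it on its own) that comes to 76.5 kcal/mol.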